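Let us start with what the forecaster could see, and what not. It saw the two drawn molecules, `C[O-:9]` and `CO[CH2:3][Br:2]`, and it was told which bonds change: O9-C3 forms and C3-Br2 breaks. It was told the method and the surroundings as well. It saw no energy, no distance and no frequency from the calculation. You can read the same things off the drawing yourself. O9 carries a formal negative charge and one methyl group. C3 is a methylene carbon bonded to Br2 on one side and to an ether oxygen on the other. The products are `COCOC` and `[Br-]`, so the negative charge ends on bromine.

How did the reasoning go from there? The forecaster pictured a substitution in which O9 would approach C3 from the side opposite Br2. The forecaster reasoned that the ether oxygen next to C3 should steady positive charge as it builds on that carbon. It reasoned that the arrangement at the top of the path could then be open, with C3-Br2 stretched while O9 would still stand at a distance from C3. The forecaster judged the anion a strong and small attacking partner, and it thought bromide a good leaving group. The forecaster expected heat to be released as a carbon-oxygen bond would replace a carbon-bromine bond. From these points the forecaster concluded that the transition state should come early and that the barrier should be low but positive when counted from the separated molecules. For the geometry it guessed an elongated C3-Br2 and a forming O9-C3 contact that would still be long.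

Now to the calculation, and first the names you will need: partner A is `C[O-:9]`, which bears O9, and partner B is `CO[CH2:3][Br:2]`, which bears Br2 and C3. What does the saddle point look like? Begin with the new bond. The optimised structure has an O9-C3 distance of 2.72 Å at the transition state. On this distance, the forecast of 2.25 Å for O9-C3 was 0.47 Å too short. And the bond to bromine? It begins with a C3-Br2 distance of 2.12 Å at the reactant end of the path, and at the saddle point you find a C3-Br2 distance of 2.27 Å at the transition state. The forecast of 2.35 Å for C3-Br2 was 0.08 Å too long, which counts as a hit. The three reacting atoms make an angle O9-C3-Br2 of 153° at the transition state, and the structure carries a single imaginary frequency of 156i cm-1.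

How far have the bonds themselves changed? A word on the measure before you look: the bond orders are of Wiberg's kind, in the IAO basis, at B3LYP-D3(BJ)/ma-def2-SVP (with p functions on hydrogen). By that measure, O9-C3 has covered 4% of the way to its product bond order at the transition state, and C3-Br2 has covered 22% of the way to its product bond order. Averaged over both, the two forming and breaking bonds have made 13% of their change in bond order on average. As to where on the path this point lies, the blind forecast that the transition state would be early holds: the transition state is early.

Only now do you need energies, and you need a convention for them: unless something else is named, an energy here is an electronic energy at PBE0-D3(BJ)/def2-TZVP on geometries from B3LYP-D3(BJ)/ma-def2-SVP (with p functions on hydrogen) in a conductor-like polarizable continuum model of acetonitrile, and a barrier is counted from the separated molecules; the geometries were optimised in that medium too. What does it cost to bend each molecule into its shape at the saddle point? In the calculation, the electronic distortion energy of partner A at B3LYP-D3(BJ)/ma-def2-SVP (with p functions on hydrogen) in a conductor-like polarizable continuum model of acetonitrile, 0.0 kcal/mol, is smaller than that of partner B, 2.1 kcal/mol. Against that cost stands an electronic interaction energy of -3.2 kcal/mol between the two distorted partners at the transition state at B3LYP-D3(BJ)/ma-def2-SVP (with p functions on hydrogen) in a conductor-like polarizable continuum model of acetonitrile. On the geometry's own method the result is a -1.0 kcal/mol barrier in electronic energy above the separated molecules at B3LYP-D3(BJ)/ma-def2-SVP (with p functions on hydrogen) in a conductor-like polarizable continuum model of acetonitrile. The whole step comes with a reaction energy of -59.3 kcal/mol in electronic energy between the separate, relaxed molecules of the two sides at PBE0-D3(BJ)/def2-TZVP//B3LYP-D3(BJ)/ma-def2-SVP (with p functions on hydrogen) in a conductor-like polarizable continuum model of acetonitrile. How high is the top of the path, then? The single-point energies yield a -1.6 kcal/mol barrier in electronic energy above the separated molecules at PBE0-D3(BJ)/def2-TZVP//B3LYP-D3(BJ)/ma-def2-SVP (with p functions on hydrogen) in a conductor-like polarizable continuum model of acetonitrile. For that quantity, the blind forecast of 6.0 kcal/mol for the barrier in electronic energy above the separated molecules at PBE0-D3(BJ)/def2-TZVP//B3LYP-D3(BJ)/ma-def2-SVP (with p functions on hydrogen) in a conductor-like polarizable continuum model of acetonitrile was 7.6 kcal/mol too high.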